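`FC(F)(F)/[CH:4]=[CH:8]/[CH:3]=[CH2:7].N#C/[CH:9]=[CH:6]/Cl>>N#C[C@H:9]1[CH2:7][CH:3]=[CH:8][C@@H:4](C(F)(F)F)[C@@H:6]1Cl`

`C/[CH:4]=[CH:8]/[CH:3]=[CH2:7].N#C/[CH:9]=[CH:6]/Cl>>C[C@@H:4]1[CH:8]=[CH:3][CH2:7][C@H:9](C#N)[C@H:6]1Cl`

Each of the two reactions drawn here, read from left to right, is a Diels-Alder reaction.

Single change between the two structures: the group on C4 is trifluoromethyl in the trifluoromethyl member and methyl in the methyl member; everything else is drawn the same. In each member the diene is an open chain of four carbons, C7, C3, C8 and C4, with a methylene end at C7 and double bonds at C7-C3 and C8-C4, trans about C8-C4 as drawn. The other partner in both is a chloroacrylonitrile: a two-carbon alkene with the cyano group on C9 and chlorine on C6, the two trans across the C9-C6 double bond. Two bonds form, C7-C9 and C4-C6, and no bond breaks. C7-C3, C8-C4 and C9-C6 each drop to a single bond, and C3-C8 rises to a double bond. The changed group sits directly on C4, a reacting atom that takes on the new bond C4-C6. Each product is a cyclohexene with its double bond at C3-C8. Round the ring from C4: C4 carries the varied group, C6 the chlorine, C9 the cyano group, C7 is a methylene, then come C3 and C8. C4, C6 and C9 are neighbours in a row, each a stereocentre as drawn.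

All barriers here are electronic energies from one level, B3LYP-D3(BJ)/def2-SVP; both members' barriers are counted from the separated molecules; two barriers that lie 1.0 kcal/mol or less apart count as too close to call; each structure is the one optimised in the gas phase, and the solvent model is laid on it by a single point.

The trifluoromethyl member's barrier stands at 14.8 kcal/mol and the methyl member's at 13.3 kcal/mol in the gas phase; the gap is 1.5 kcal/mol, and the lower barrier is the methyl member's.

The barriers in a conductor-like polarizable continuum model of toluene are 15.1 kcal/mol for the trifluoromethyl member and 13.5 kcal/mol for the methyl member: the methyl member has the lower one, by 1.6 kcal/mol.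

The trifluoromethyl member's barrier moves by +0.3 kcal/mol from the gas phase to the conductor-like model of toluene, the methyl member's by +0.2 kcal/mol; with its sign, as the methyl member's barrier less the trifluoromethyl member's, the gap reads -1.5 kcal/mol and then -1.6 kcal/mol: a move of 0.1 kcal/mol.

With 3,493 pairs of 3,736 reactions of this class counted, by size, the median move is 0.4 kcal/mol for a barrier and 0.2 kcal/mol for a gap, and eight gaps of ten move by 0.5 kcal/mol or less; 2,041 of the pairs have a gap that is called in the gas phase: in the conductor-like model of toluene the order is kept in 1,891 of these, turned round in none and too close to call in 150; this pair is among those counted.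

Where a further pair of the class comes in, carry the gap over from the gas phase to the conductor-like model of toluene unchanged and allow 0.5 kcal/mol, which covers eight cases of ten; against a gap's 0.2 kcal/mol, a barrier's own median move is 0.4 kcal/mol: twice as much or more; these numbers are on the change of medium alone, not on how true the continuum model is.

For this pair the gap's move is 0.1 kcal/mol: within the 0.5 kcal/mol of eight in ten; and the order stands: the lower barrier is the methyl member's in the gas phase and in the conductor-like model of toluene.

How often such an estimate holds was counted on some computed cases of the class; for further cases it may hold less often.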